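`C[Si](C)(C)C[N:6]1[CH2:8][CH2:9][C:4]1=O>>C[Si](C)(C)C[N:6]=[C:4]=O.[CH2:8]=[CH2:9]`

`CC[N:6]1[CH2:8][CH2:9][C:4]1=O>>CC[N:6]=[C:4]=O.[CH2:8]=[CH2:9]`

The two reactions drawn here belong to one class: read from left to right, each is a [2+2] cycloreversion of a beta-lactam to an alkene and an isocyanate.

The single change between the two structures is the group on N6: a (trimethylsilyl)methyl group in the (trimethylsilyl)methyl member, an ethyl group in the ethyl member. Both groups reach N6 through a methylene carbon, which bears a trimethylsilyl group in the (trimethylsilyl)methyl member and a methyl group in the ethyl member. Each reactant is a beta-lactam, a four-membered cyclic amide. Within the ring, N6 is bonded to C8 and C4, C9 is bonded to C8 and C4, and C4 carries the carbonyl oxygen. The same two bonds break in both reactions, C9-C4 and C8-N6, which lie opposite each other in the ring, and no bond forms between atoms that are apart in the reactant. C9-C8 rises to a double bond, and N6-C4 rises to a double bond as well. N6 loses its bond to C8, so the varied group stands directly on a reacting atom, and none of the group's own bonds changes. C8 and C9 leave as ethene in both reactions. The other product holds N6, C4 and the oxygen in a chain of two double bonds and carries the varied group on N6: (trimethylsilyl)methyl isocyanate from the (trimethylsilyl)methyl member, ethyl isocyanate from the ethyl member.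

At 1.0 kcal/mol or less a gap counts as too close to call; electronic energy and the gas phase apply to every barrier here; no structure is optimised anew for either level: the geometries are those of B3LYP-D3(BJ)/def2-SVP; the two barriers have the same kind of zero: the reactant at its lowest located minimum. At M06-2X/def2-TZVP the calculation gives 62.5 kcal/mol for the (trimethylsilyl)methyl member and 60.7 kcal/mol for the ethyl member; the gap is 1.8 kcal/mol, and the lower barrier is the ethyl member's. The barriers at ωB97M-V/def2-TZVP are 62.5 kcal/mol for the (trimethylsilyl)methyl member and 60.5 kcal/mol for the ethyl member; the gap is 2.0 kcal/mol, and the lower barrier is the ethyl member's. The barriers move by 0.0 kcal/mol for the (trimethylsilyl)methyl member and by -0.2 kcal/mol for the ethyl member between M06-2X/def2-TZVP and ωB97M-V/def2-TZVP; the gap between the two, counted as the ethyl member's barrier less the (trimethylsilyl)methyl member's, changes from -1.8 kcal/mol to -2.0 kcal/mol, by 0.2 kcal/mol. With 41 pairs of 32 reactions of this class counted, the sizes of the moves have these medians: 0.2 kcal/mol for a barrier, 0.1 kcal/mol for a gap; for eight of ten gaps the move is 0.3 kcal/mol or less; taken over the 11 pairs whose gap is called at M06-2X/def2-TZVP: the same order at ωB97M-V/def2-TZVP in 8, the other order in none, too close to call in 3; the class's count takes in this pair too. With a further pair of the class in view, the gap at M06-2X/def2-TZVP carries over to ωB97M-V/def2-TZVP as it is, within 0.3 kcal/mol in eight cases of ten; a barrier by itself moves by 0.2 kcal/mol in the median, at least twice as far as a gap (0.1 kcal/mol); the 0.3 kcal/mol comes from the spread of the gaps' moves and says nothing of the error of either level. This pair's gap moves by 0.2 kcal/mol, within the allowance of 0.3 kcal/mol; the order of the two holds, with the ethyl member the lower at M06-2X/def2-TZVP as at ωB97M-V/def2-TZVP.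

How often such an estimate holds was counted on some computed cases of the class; for further cases it may hold less often.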